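`C(CCN(C)C)c1c(OC[CH:5]=[CH2:1])[c:3]cc(c1)C(=O)Nc1ccc(cc1)-c1ccncc1`

How high is the barrier to joining C3 to C5 in this step, and how far apart do those two atoms stand at the transition state?

The step as drawn is `C(CCN(C)C)c1c(OC[CH:5]=[CH2:1])[c:3]cc(c1)C(=O)Nc1ccc(cc1)-c1ccncc1>>c1cc(-c2ccncc2)ccc1NC(c1cc(CCCN(C)C)c2OC[C@H:5]([c:3]2c1)[CH2:1])=O`. As drawn, the step is a closure of a five-membered ring by an aryl radical onto an allyl group.

In the reactant, C3 is the ring carbon that carries the unpaired electron, and its ring neighbour bears the ether oxygen. That oxygen holds a methylene group, which is joined to C5, and C5 is double-bonded to the terminal carbon C1. One bond forms, C5-C3, and no bond breaks. C1-C5 becomes single, and C1 becomes a methylene end carrying the unpaired electron. The new ring holds C3, its oxygen-bearing neighbour, the oxygen, the methylene carbon and C5, five atoms in all. The dimethylaminopropyl chain and the amide group stand on other ring carbons.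

Two questions remain. How far has C5-C3 closed at the transition state? How much has C1-C5 stretched there?

The transition state shows a C5-C3 separation of 2.31 Å at the transition state and C1-C5 measuring 1.34 Å at the saddle point. Beside them stands C1-C5 measuring 1.32 Å at the path's start. In the product stand C5-C3 measuring 1.52 Å at the product end and C1-C5 measuring 1.48 Å at the path's product end.

What does this ring closure cost, and where does the step finish? Here, barriers count from the starting minimum, in gas-phase electronic energy. Both energies and geometries are those of OrbMol v2, which is a neural network potential. The ring closure has a 2.8 kcal/mol barrier. The step comes out with a -34.4 kcal/mol reaction energy, between the minima at either end. The path started from one starting conformer. The potential stands in for ωB97M-V in def2-TZVPD.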